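`c1ccc([C:1]#[N+:9][S-:8])cc1.COC[C:5]#[CH:3]>>COC[c:5]1[c:1](-c2ccccc2)[n:9][s:8][cH:3]1`

`c1ccc([C:1]#[N+:9][S-:8])cc1.c1coc([C:5]#[CH:3])n1>>c1ccc(-[c:1]2[n:9][s:8][cH:3][c:5]2-c2ncco2)cc1`

The pair shown is made of two reactions of a single class: each time, from left to right as drawn, a 1,3-dipolar cycloaddition of a nitrile sulfide to an alkyne.

One group separates the two drawings: the substituent on C5. The methoxymethyl member carries a methoxymethyl group there, joined through its methylene carbon. The oxazol-2-yl member carries an oxazol-2-yl ring, joined through the ring carbon that lies between the ring oxygen and the ring nitrogen. On the left-hand side of each reaction stand two molecules. The first is benzonitrile sulfide in both members: a phenyl ring on C1, a triple bond from C1 to N9, and S8 on N9, with a formal plus charge on N9 and a formal minus charge on S8. The second is a terminal alkyne, with a triple bond between C5 and C3 and a hydrogen on C3. The right-hand side is one molecule, built around a five-membered ring of three carbons, one nitrogen and one sulfur. Two bonds form, C1-C5 and S8-C3, and they close that ring. Both formal charges are gone, and so are the triple bonds between C1 and N9 and between C5 and C3; those two atom pairs stay joined as ring bonds. The changed group sits directly on C5 on both sides: on an alkyne carbon on the left, and on the right on a ring carbon bonded to C1 and C3. The group's own atoms have no bond that changes.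

What is compared throughout is the electronic reaction energy at B3LYP-D3(BJ)/def2-SVP; a difference of 1.0 kcal/mol or less is too close to call; above that, the lower reaction energy is the more negative or less positive one; both reaction energies are defined alike: the difference between the separate, relaxed molecules of the two sides, with the left-hand side subtracted; the structures of reactants and products were optimised once, in the gas phase, and both media use them.

In the gas phase, -81.6 kcal/mol is computed as the reaction energy of the methoxymethyl member, -80.6 kcal/mol as that of the oxazol-2-yl member: too close to call, the difference being 1.0 kcal/mol.

The methoxymethyl member has a reaction energy of -78.0 kcal/mol in a conductor-like polarizable continuum model of acetonitrile, the oxazol-2-yl member one of -76.9 kcal/mol; the methoxymethyl member's reaction energy is the lower of the two, by 1.1 kcal/mol.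

Subtracting the methoxymethyl member's reaction energy from the oxazol-2-yl member's gives the energy of a formal exchange: the oxazol-2-yl member's reaction forwards, the methoxymethyl member's backwards.

The methoxymethyl member's reaction energy shifts by +3.6 kcal/mol between the gas phase and the conductor-like model of acetonitrile; the oxazol-2-yl member's shifts by +3.7 kcal/mol: the difference goes from +1.0 kcal/mol to +1.1 kcal/mol, a change of 0.1 kcal/mol.

For 434 counted pairs from 325 reactions of the class, a reaction energy shifts by 3.4 kcal/mol in the median, a difference by 0.4 kcal/mol (sizes only); eight in ten differences change by 0.9 kcal/mol at most; a lower member can be named in the gas phase in 229 pairs: in the conductor-like model of acetonitrile the same member is lower in 196, the other in 6, and the call is too close in 27; this pair is one of the pairs counted for the class.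

For one more pair from the class, the difference in the conductor-like model of acetonitrile can be put equal to the one in the gas phase, a rule that is off by 0.9 kcal/mol or less eight times out of ten; the ranking is kept in 196 of 229 ranked pairs; a difference changes by 0.4 kcal/mol in the median, a reaction energy on its own shifts by 3.4 kcal/mol: at least twice as much; the 0.9 kcal/mol reflects how the differences scatter, not how accurate the continuum model is.

This pair: a change of 0.1 kcal/mol in the difference, within the 0.9 kcal/mol that covers eight pairs in ten; and a ranking is possible in the conductor-like model of acetonitrile (the methoxymethyl member lower) but not in the gas phase.

How often such an estimate holds was counted on some computed cases of the class; for further cases it may hold less often.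

On the same geometries the more reliable ωB97M-V/def2-TZVP gives gas-phase reaction energies of -87.1 kcal/mol for the methoxymethyl member and -88.5 kcal/mol for the oxazol-2-yl member. By those values the oxazol-2-yl member has the lower reaction energy. In acetonitrile, by the same solvent shifts as above, they become -83.5 kcal/mol for the methoxymethyl member and -84.8 kcal/mol for the oxazol-2-yl member, so there the oxazol-2-yl member has the lower reaction energy, the reverse of the order found above.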